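Before any number, what do the drawings themselves say? One partner is `CC/[CH:8]=[CH:9]/[CH:6]=[CH2:7]`: C8 and C9 share one double bond, C6 and C7 share the other, an ethyl group sits on the terminus C8, and the opposite terminus C7 is a bare methylene end. The other partner is `FC[CH:3]=[O:4]`: a fluoromethyl group sits on C3, the carbon of the carbon-oxygen double bond, and O4 carries no group at all.

Which atom goes to which end? Two bonds must form, and there are two ways to pair the atoms. In the meta pairing C7 bonds to C3 and C8 bonds to O4, as drawn in `CC/[CH:8]=[CH:9]/[CH:6]=[CH2:7].FC[CH:3]=[O:4]>>CC[C@H:8]1[CH:9]=[CH:6][CH2:7][C@@H:3](CF)[O:4]1`. In the ortho pairing C8 bonds to C3 and C7 bonds to O4. Each pairing comes in an endo and an exo form, with the same bonds. The endo meta path leads to `CC[C@H:8]1[CH:9]=[CH:6][CH2:7][C@@H:3](CF)[O:4]1`, the exo meta path to `CC[C@@H:8]1[CH:9]=[CH:6][CH2:7][C@@H:3](CF)[O:4]1`, the exo ortho path to `CC[C@@H:8]1[CH:9]=[CH:6][CH2:7][O:4][C@H:3]1CF` and the endo ortho path to `CC[C@@H:8]1[CH:9]=[CH:6][CH2:7][O:4][C@@H:3]1CF`. In every path C3-O4, C6-C7 and C8-C9 each drop to a single bond, and C6-C9 gains double-bond character. In all four the reacting atoms form a ring of six atoms at the transition state.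

What would one expect from the structures alone? The forecaster reasoned that the ethyl group would push the largest orbital coefficient onto C7. It reasoned that C3 would be the most electrophilic site of its molecule. C7 attacking C3 should then give the strongest bonding interaction, and the small O4 should close onto the ethyl-bearing C8. The forecaster expected weaker orbital overlap in the ortho pairing, and it expected the two side chains to land on adjacent ring atoms. The forecaster argued that the fluoromethyl group would offer no pi system to help an endo approach, so each exo form should have the lower barrier. The forecaster expected that the barriers would rise from exo meta through endo meta and exo ortho to endo ortho.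

Now the barriers. Energies are given in electronic energy at ωB97M-V/def2-TZVP//B3LYP-D3(BJ)/def2-SVP in the gas phase and a barrier is counted from the separated molecules, unless something else is named. The blind forecast that the barriers would rise in the order the exo meta path, the endo meta path, the exo ortho path and the endo ortho path does not hold: in rising order of the barrier in electronic energy above the separated molecules at ωB97M-V/def2-TZVP//B3LYP-D3(BJ)/def2-SVP in the gas phase: the endo meta path, 19.0 kcal/mol; the exo meta path, 20.7 kcal/mol; the endo ortho path, 23.0 kcal/mol; the exo ortho path, 26.0 kcal/mol.

What do the four saddle points look like? A word on terms: by bond order is meant the Wiberg bond order in the IAO basis, at B3LYP-D3(BJ)/def2-SVP. Start with the endo meta path. The optimised structure has C7-C3 at 2.00 Å and C8-O4 at 2.10 Å at the transition state of the endo meta path. C7-C3 has made 48% of its change in bond order, and C8-O4 has made 32% of its change in bond order.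

And the exo form of that pairing? Next comes C7-C3 at 2.02 Å and C8-O4 at 2.11 Å at the transition state of the exo meta path. C7-C3 has made 48% of its change in bond order, and C8-O4 has made 31% of its change in bond order.

On the ortho side the bonds to watch are C8-C3 and C7-O4. The exo form has C8-C3 at 2.12 Å and C7-O4 at 1.99 Å at the transition state of the exo ortho path. C8-C3 has made 43% of its change in bond order, and C7-O4 has made 39% of its change in bond order. Its endo partner shows C8-C3 at 2.06 Å and C7-O4 at 2.01 Å at the transition state of the endo ortho path. C8-C3 has made 46% of its change in bond order, and C7-O4 has made 38% of its change in bond order.

Where along the path does each saddle point stand? The transition state of the endo meta path is early, and the transition state of the exo meta path is early. The transition state of the exo ortho path is central, and the transition state of the endo ortho path is central.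

What separates the two forms of the meta pairing? The barrier in electronic energy above the separated molecules at ωB97M-V/def2-TZVP//B3LYP-D3(BJ)/def2-SVP in the gas phase of the endo meta path lies 1.7 kcal/mol below that of the exo meta path. In the calculation, the endo meta path is favoured over the exo meta path, of the paths computed. Across the two endo forms, the barrier in electronic energy above the separated molecules at ωB97M-V/def2-TZVP//B3LYP-D3(BJ)/def2-SVP in the gas phase of the endo ortho path lies 4.0 kcal/mol above that of the endo meta path.

A sceptic asks for one more check on the two meta forms. The calculation also has a barrier of 13.4 kcal/mol in electronic energy above the separated molecules at B3LYP-D3(BJ)/def2-SVP in the gas phase on the endo meta path. Beside it stands a barrier of 15.0 kcal/mol in electronic energy above the separated molecules at B3LYP-D3(BJ)/def2-SVP in the gas phase on the exo meta path.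

Now the products. In rising order of the reaction energy in electronic energy between the separate, relaxed molecules of the two sides at ωB97M-V/def2-TZVP//B3LYP-D3(BJ)/def2-SVP in the gas phase: the endo meta path, -31.6 kcal/mol; the exo meta path, -30.0 kcal/mol; the endo ortho path, -28.1 kcal/mol; the exo ortho path, -26.8 kcal/mol. Does the reaction energy go along with the barrier among these paths? Among the four paths, the reaction energy between the separate, relaxed molecules of the two sides rises with the barrier in electronic energy above the separated molecules at ωB97M-V/def2-TZVP//B3LYP-D3(BJ)/def2-SVP in the gas phase.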